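Faced with `C=C(F)/[CH:2]=[CH:7]\[CH:9]=[CH:5]/[CH2:4]C(=O)OC>>C=C(F)[CH2:2]/[CH:7]=[CH:9]\[CH:5]=[CH:4]\C(=O)OC`, the forecaster thought of one cyclic movement of the hydrogen H4. H4 would leave C4 and would arrive at C2 across the diene.

As drawn, from left to right, this step is a [1,5]-sigmatropic hydrogen shift.

The drawing itself shows the following. C4 is the saturated carbon of the chain: it carries H4 and the ester group. C2 stands at the other end of the chain and carries the fluorinated vinyl group. Between them lie C7, C9 and C5, and the reactant has its double bonds at C7-C2 and C5-C9. In the product the former H4 sits on C2, the double bonds stand at C4-C5 and C9-C7, and the ester group is attached to a double bond. So H4-C2 forms and H4-C4 breaks, while C4-C5 and C9-C7 rise to double bonds and C5-C9 and C7-C2 drop to single bonds.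

The forecaster pictured C2, C7, C9, C5, C4 and H4 closing into a cyclic transition structure. The hydrogen would bridge the two terminal carbons, and the pi system would redistribute around it. The forecaster reasoned that the ester group would make H4-C4 easier to lengthen, since partial negative or radical character on C4 would spread into the carbonyl. The forecaster expected a further gain from the conjugation of the ester with the new diene in the product. It thought the fluorovinyl group at C2 should lose part of its conjugation and so offset some of that gain. The forecaster argued that the step would still have its price, since the hydrogen would have to span two carbons at once and the chain would have to fold. The forecaster inferred a figure for the barrier from these arguments.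

For the geometry, the forecaster thought the ester would stabilise the departing side. H4-C4 should be moderately stretched at the transition state, and H4-C2 should be the longer of the two. Both distances should lie in the range typical of a bridging hydrogen. The forecaster concluded that the transition state would be central.

The calculation takes these questions in turn, and the first is energy. The level is ωB97X-D/def2-SVP//B3LYP-D3(BJ)/def2-SVP in the gas phase and the energies are given in electronic energy, unless something else is named; a barrier is counted from the reactant at its lowest located minimum. The overall energy change comes first: the step has a reaction energy in electronic energy between the separate, relaxed molecules of the two sides at ωB97X-D/def2-SVP//B3LYP-D3(BJ)/def2-SVP in the gas phase that comes to -1.1 kcal/mol. How high is the climb to the saddle point? The calculation gives a 35.7 kcal/mol barrier in electronic energy above the reactant at its lowest located minimum at ωB97X-D/def2-SVP//B3LYP-D3(BJ)/def2-SVP in the gas phase. The blind forecast of 30.0 kcal/mol for the barrier in electronic energy above the reactant at its lowest located minimum at ωB97X-D/def2-SVP//B3LYP-D3(BJ)/def2-SVP in the gas phase was 5.7 kcal/mol too low.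

Geometry is the next question. The breaking bond begins with H4-C4 measuring 1.10 Å at the reactant end of the path. The optimised transition state has H4-C4 measuring 1.42 Å at the transition state. The forecast of 1.37 Å for H4-C4 was 0.05 Å too short, which counts as a hit. At the other end of the path stands H4-C2 measuring 1.10 Å at the product end of the path. That same optimised geometry has H4-C2 measuring 1.47 Å at the transition state. For the forming bond, the forecast of 1.46 Å for H4-C2 was 0.01 Å too short, which counts as a hit. H4-C4 at the transition state, 1.42 Å, is shorter than H4-C2, 1.47 Å.

Bond orders carry the account further. By bond order is meant the Wiberg bond order in the IAO basis, by charge the IAO charge, at B3LYP-D3(BJ)/def2-SVP. The two bonds to the moving hydrogen stand at a bond order of 0.42 for H4-C2 at the transition state and a bond order of 0.46 for H4-C4. The carbon chain shows a bond order of 1.34 for C4-C5 and a bond order of 1.49 for C9-C7. Beside them stand a bond order of 1.43 for C5-C9 and a bond order of 1.32 for C7-C2.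

The reacting atoms carry charges as well. The moving atom appears as H4 with a charge of 0.16 e at the reactant end of the path and H4 with a charge of 0.15 e at the transition state. The carbon that gives up the hydrogen appears as C4 with a charge of -0.29 e at the reactant end of the path and C4 with a charge of -0.26 e at the transition state. The carbon that takes it up appears as C2 with a charge of -0.17 e at the reactant end of the path and C2 with a charge of -0.24 e at the transition state.

How far have the bonds come? H4-C2 has made 45% of its change in bond order, and H4-C4 has made 50% of its change in bond order. Along the path the bonds change in one stage, and along the path H4-C4 and H4-C2 change together. On average the two forming and breaking bonds stand at 48% of their change in bond order at the transition state. As to the position of the transition state, the blind forecast that the transition state would be central holds: the saddle point is central.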